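For the step `c1cc(ccc1C(=O)NC[C@H]1[C@H](C1)c1c[nH]cn1)-[c:5]1[n:3][n:2][c:1]([n:8][n:7]1)C.C1[C@H]2[CH:6]=[CH:10][C@H](C2)C1>>C(c1ccc([C@@:5]23[C@@H:6]4[C@H:10]([C@@:1]([N:8]=[N:7]3)(C)[N:2]=[N:3]2)[C@H]2CC[C@@H]4C2)cc1)(=O)NC[C@H]1[C@H](C1)c1c[nH]cn1`, which bonds change, what does the transition state look like, and what is the barrier?

In the substrate, C1 carries a methyl group and C5 carries an aryl ring, whose para position bears an amide group. C1 is bonded to N2 and N8, and C5 is bonded to N3 and N7. In the norbornene, C6 and C10 each carry one hydrogen and are joined by a double bond. Two bonds form, C5-C6 and C1-C10. C6-C10 falls to a single bond. In the product, N8-N7 and N3-N2 are double bonds, while N7-C5, C5-N3, C1-N8 and C1-N2 are single bonds. In kind, the step is a cycloaddition of an alkene to a tetrazine, as far as the bicycle that still holds nitrogen.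

The forecaster was shown the structures, the changing bonds, the method and the questions, and no number. The forecaster judged that the double bond of the norbornene would add fairly easily. It reasoned that the substrate carried no strongly withdrawing group. It thought that the methyl group would donate slightly and that the aryl ring would withdraw only weakly. The forecaster argued that attractive contacts between the partners would raise the barrier.

The forecaster reasoned that C1 would be easier to approach because its methyl group was small. It expected C5 to pyramidalize and lose conjugation with its aryl ring. It argued that attack at C1 would place negative charge where the aryl group could help stabilize it. The forecaster expected a slightly asynchronous transition state, with C1-C10 the shorter forming bond and C5-C6 the longer. A neural network potential named OrbMol v2 supplied the energies and coordinates. The potential was trained to match ωB97M-V/def2-TZVPD. Geometries and energies both carry a correction from a small network trained on similar steps at the potential's target DFT level.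

Now the transition state itself. The computed structure has lengths of 2.20 Å for C5-C6 and 2.15 Å for C1-C10 at the saddle. The forecast of 2.31 Å for C5-C6 was 0.11 Å too long. The guess of 2.20 Å for C1-C10 proved 0.05 Å too long.

How far have the bonds changed in this structure? GFN2-xTB gave the Wiberg bond orders and the charges. The two forming bonds show a C5-C6 bond order of 0.26 in the transition state and a C1-C10 bond order of 0.30. The alkene carbons have a C6-C10 bond order of 1.52. Around C5 the ring shows an N7-C5 bond order of 1.21 and a C5-N3 bond order of 1.25. Around C1 it shows a C1-N8 bond order of 1.22 and a C1-N2 bond order of 1.25. The two nitrogen pairs stand at an N8-N7 bond order of 1.56 and an N3-N2 bond order of 1.51.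

What remains is the energy. The measure is gas-phase electronic energy, from the two partners' complex. The calculation finds a 15.6 kcal/mol barrier. The blind guess of 15.0 kcal/mol for the barrier turned out 0.6 kcal/mol too low. For the product there is an energy of reaction of -21.6 kcal/mol from one end of the path to the other. Only one starting arrangement and conformer of the partners was followed.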